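What does this step cost, and how far apart are the two reacting carbons at its saddle point?

The step as drawn: `c1(-c2ccccc2F)c([CH:2]=[O:9])scc1.N1=C2N([C:1]N1c1ccccc1)CCC2.CO>>c1c(-[n+]2nc3n(CCC3)[c:1]2[C@@H:2](c2c(-c3ccccc3F)ccs2)[O-:9])cccc1.CO`

In kind, the step is an addition of an N-heterocyclic carbene to an aldehyde, with methanol beside the oxygen.

Reading the structures now. In the substrate, the aldehyde carbon C2 carries O9 and a hydrogen, and it is attached to the ring carbon bonded to sulfur in a five-membered ring. The neighbouring ring carbon bears a fluorophenyl group. In the phenyltriazolylidene, C1 is bonded to two ring nitrogens and nothing else, and one of those nitrogens carries the phenyl group. A second five-membered ring, with three methylene groups in it, shares an edge with the ring that holds C1. In the product, C2-C1 is the new bond and O9-C2 falls to a single bond. O9 carries a negative formal charge, and the nitrogen bearing the phenyl group carries a positive one. The methanol is drawn the same on both sides.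

A note for later: GFN2-xTB gave the Wiberg bond orders.

Open questions. How close are C1 and C2 at the transition state? How much double-bond character does O9-C2 keep there? What does the climb come to, and where does the step come out?

The optimised transition state has C2-C1 measuring 1.98 Å at the saddle, with a C2-C1 bond order of 0.43. Its carbonyl bond shows an O9-C2 bond order of 1.50. Against the new bond's length there stands C2-C1 measuring 1.54 Å at the end of the path.

On to the energies: gas-phase electronic energy is meant, measured from the starting minimum; at the reactant end the molecules lie together as one complex.

The neural network potential OrbMol v2 gave both geometries and energies. The potential imitates ωB97M-V with def2-TZVPD. Each electronic energy carries a correction from a small network taught on like steps at the potential's target DFT level.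

The climb comes out as an 8.7 kcal/mol barrier. For the whole step, the calculation puts a 2.8 kcal/mol reaction energy from one end of the path to the other, the products staying together as one complex. The barrier starts from a single arrangement and conformer of the partners, and a lower one may exist. The drawing leaves out a hydrogen bond from a hydroxyl hydrogen of the methanol to O9, present at all three points.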